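The forecaster discussed here had the structures, the bonds that change, the level and the medium before it; it had no number from the calculation. The step is drawn as `Fc1c(F)c(F)c(-c2ccc[n:4][c:6]2[N:8]=[N+:1]=[N-:7])c(F)c1F>>Fc1c(F)c(F)c(-c2ccc[n:4]3[n:7][n:1][n:8][c:6]23)c(F)c1F`. The step drawn here, read from left to right, is an azide-tetrazole ring closure.

On the left, the pyridine carbon C6 carries the azide chain through N8, with N1 in the middle and N7 at the free end, and C6 is bonded to the ring nitrogen N4. The pentafluorophenyl group sits on the ring carbon next to C6, on the side away from N4. The new bond N4-N7 forms and closes a ring. The drawn product carries a five-membered ring of four nitrogens and one carbon, fused to the six-membered pyridine ring.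

The forecaster reasoned that N4 would attack N7 as an intramolecular nucleophile. It expected a cost from two demands: the azide would have to bend appreciably, and N4 would have to give up part of its lone pair to the new bond. The forecaster thought that the pentafluorophenyl group would draw density out of the pyridine ring and make N4 a weaker nucleophile, which should raise the barrier. That same pull should make N7 a slightly better electrophile, and the forecaster judged that this would partly offset the first effect. From this balance the forecaster guessed a value for the barrier. The forecaster reasoned that lone-pair repulsion between the two nitrogens and the bending of the azide would fix the N4-N7 distance at the saddle point. The forecaster expected that distance to lie between the nonbonded separation of the reactant and the ring bond of the product, and it concluded that the transition state would be central.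

For the energies, barriers are counted from the minimum at the reactant end of the path; unless something else is named they are given in electronic energy, in the gas phase, at ωB97X-D/def2-TZVP//B3LYP-D3(BJ)/def2-SVP. The path runs in one stage. The calculation gives a 21.8 kcal/mol barrier in electronic energy above the minimum at the reactant end of the path at ωB97X-D/def2-TZVP//B3LYP-D3(BJ)/def2-SVP in the gas phase. The blind forecast of 22.0 kcal/mol for the barrier in electronic energy above the minimum at the reactant end of the path at ωB97X-D/def2-TZVP//B3LYP-D3(BJ)/def2-SVP in the gas phase came out 0.2 kcal/mol too high, which counts as a hit. The step as a whole carries a reaction energy in electronic energy between the minima at the two ends of the path at ωB97X-D/def2-TZVP//B3LYP-D3(BJ)/def2-SVP in the gas phase that comes to -2.6 kcal/mol.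

Turning to the geometry, the optimised saddle point has N4-N7 measuring 1.98 Å at the transition state. The forecast of 2.05 Å for N4-N7 came out 0.07 Å too long, which counts as a hit. At the other end of the path stands N4-N7 measuring 1.35 Å at the product end of the path.

For the electronic structure, by bond order is meant the Wiberg bond order in the IAO basis, by charge the IAO charge, at B3LYP-D3(BJ)/def2-SVP. The pyridine nitrogen appears as N4 with a charge of -0.31 e at the reactant end of the path, set beside N4 with a charge of -0.18 e at the transition state. The free end of the azide appears as N7 with a charge of -0.12 e at the reactant end of the path, set beside N7 with a charge of -0.06 e at the transition state. The changing bonds carry a bond order of 0.45 for N4-N7, with a bond order of 1.19 for C6-N8 and a bond order of 2.10 for N1-N7. N4-N7 stands at 37% of its change in bond order. The blind forecast that the transition state would be central does not hold: the saddle point is early.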